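`C/[CH:3]=[CH:6]/[CH:4]=[CH2:5].c1cc(C[CH:8]=[O:1])ccn1`

Start with what does not change. Both reactions use the same diene, `C=C/C=C/C`, and both join it to an aldehyde through C8 and O1. The 4-pyridyl member, as drawn, runs `C/[CH:3]=[CH:6]/[CH:4]=[CH2:5].c1cc(C[CH:8]=[O:1])ccn1>>C[C@H:3]1[CH:6]=[CH:4][CH2:5][C@@H:8](Cc2ccncc2)[O:1]1`. Read that drawing atom by atom: C5-C8 forms and C3-O1 forms, C4-C6 rises to a double bond, C5-C4 and C6-C3 drop to single bonds, and C8-O1 drops to a single bond. The product holds a six-membered ring with one oxygen in it, and the dimethylcarbamoyl member draws the same bond changes.

What, then, differs? The group carried by the aldehyde: `[O:1]=[CH:8]Cc1ccncc1` in one member, `CN(C)C(=O)C[CH:8]=[O:1]` in the other. Look at where that group stands. C8 gains a bond and carries a methylene, and the 4-pyridyl or dimethylcarbamoyl group hangs on that methylene. It stands one carbon away from C8, on an atom that neither gains nor loses a bond of the ring.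

Three things have to be known, and the drawing settles none of them. Does a group in that position reach the barrier at all? Does it alter how the two new bonds stand at the transition state? Does it touch the energy of the whole step?

Any number needs its convention stated: what follows is electronic energy at ωB97M-V/def2-TZVP on geometries from B3LYP-D3(BJ)/def2-SVP in the gas phase, with each barrier counted from the separated molecules, wherever nothing else is named. Now the barrier. In the calculation, from the dimethylcarbamoyl member to the 4-pyridyl member the barrier in electronic energy above the separated molecules at ωB97M-V/def2-TZVP//B3LYP-D3(BJ)/def2-SVP in the gas phase goes down by 1.7 kcal/mol, from 21.5 kcal/mol to 19.8 kcal/mol.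

Two barriers leave the saddle points themselves open, and these have to be inspected one at a time. For that inspection, the bond orders are of Wiberg's kind, in the IAO basis and the charges are IAO charges, at B3LYP-D3(BJ)/def2-SVP. The dimethylcarbamoyl transition state has its reacting atoms in a ring of six atoms and is endo; the 4-pyridyl transition state has a ring of six atoms and is endo too.

The group hangs on the side of C8. The bond to ask about is therefore C5-C8, and then C3-O1. How do these two stand against each other in each member? At the transition state of the dimethylcarbamoyl member, C5-C8 is further along than C3-O1. At the transition state of the 4-pyridyl member, C3-O1 is less advanced than C5-C8.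

Do the members part when their bonds and atoms are set side by side? In the calculation, the two members are about the same in the share of its change in bond order that C5-C8 has made, the share of its change in bond order that C3-O1 has made, the charge on C5, the charge on C3, the charge on C8 and the charge on O1, all at the transition state.

Where on the path does the saddle point lie? The transition state is central in both members.

And where does the step end? Computed for both products, the reaction energy in electronic energy between the separate, relaxed molecules of the two sides at ωB97M-V/def2-TZVP//B3LYP-D3(BJ)/def2-SVP in the gas phase for the dimethylcarbamoyl member, -29.8 kcal/mol, and that for the 4-pyridyl member, -30.7 kcal/mol, are about the same.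

One check remains. What does the level of the geometries itself give for the two barriers? There, the barrier in electronic energy above the separated molecules at B3LYP-D3(BJ)/def2-SVP in the gas phase for the dimethylcarbamoyl member, 16.4 kcal/mol, is higher than that for the 4-pyridyl member, 13.8 kcal/mol.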